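`C/[C:2](=[CH:9]/[C:7](C(F)(F)F)=[O:1])[O:5][C:8](=O)c1cccnc1`

Can you walk me through this reaction, from the drawing to the height of its barrier?

Start with the groups as drawn, on or next to the reacting atoms: a methyl group on C2, a hydrogen on C9, a trifluoromethyl group on C7 and a pyridine ring on C8, in `C/[C:2](=[CH:9]/[C:7](C(F)(F)F)=[O:1])[O:5][C:8](=O)c1cccnc1>>C[C:2](/[CH:9]=[C:7](/C(F)(F)F)[O:1][C:8](=O)c1cccnc1)=[O:5]`.

The step drawn here, read from left to right, is a 1,5-shift of an acyl group between the two oxygens of an enol ester of a 1,3-dicarbonyl compound.

Take the reactant atom by atom. C2 carries the methyl group and is joined to O5 by a single bond and to C9 by a double bond. C9 carries its one hydrogen and is joined to C7 by a single bond. C7 is a carbonyl carbon, with a double bond to O1 and the trifluoromethyl group as its other substituent. O5 links C2 to C8, and C8 is the carbonyl carbon of the ester, with a double bond to an oxygen of its own. That oxygen stays as it is on both sides of the reaction. The pyridine ring has six atoms, five carbons and one nitrogen, and one carbon stands between the nitrogen and the ring carbon that bears the acyl carbon. As drawn, the methyl group and C7 lie on opposite sides of the double bond between C2 and C9, so O5 and C7 lie on the same side of it. Neither molecule carries a formal charge.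

Now the changes. One bond forms and one breaks: O1-C8 forms, and O5-C8 breaks. The acyl group, with its carbonyl oxygen and pyridine ring, now stands on O1. Along the chain between the two oxygens, O1-C7 drops to a single bond and C7-C9 rises to a double bond, while C9-C2 drops to a single bond and C2-O5 rises to a double bond. O5 is now a ketone oxygen on C2, and O1 is an ester oxygen on C7, on the same side of the new double bond as C2.

Both barriers count from the reactant at its lowest located minimum, at B3LYP-D3(BJ)/def2-SVP, with geometries and harmonic frequencies of that level, as an ideal gas at 298.15 K and 1 atm; in this class one molecule passes through the saddle point. A Gibbs free energy of activation adds to the electronic barrier the changes in zero-point energy, thermal enthalpy and, times minus the temperature, entropy. The barrier goes from 15.7 kcal/mol in electronic energy to 16.0 kcal/mol in free energy: by +0.3 kcal/mol. By itself the entropy term is +1.5 kcal/mol: on one molecule's way to the saddle point, translation and nearly all rotation stay as they were. Four in five of 213 counted reactions of the class show a correction from -0.2 kcal/mol to +1.6 kcal/mol, median +0.7 kcal/mol; here it lies inside that range. Among these reactions a correction of +0.7 kcal/mol brought the electronic barrier to the one in free energy, within a margin of 0.9 kcal/mol, in at least four cases in five. For this reaction the sum is 16.4 kcal/mol, the computed barrier 16.0 kcal/mol: a gap of 0.4 kcal/mol, inside the margin.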